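`CC(=O)[C:2]#[N+:4][O-:5].C[C:7]1=[CH:6]CCC1=O`

Two bonds have to be made in this step: C2-C7 forms between the two molecules, and O5-C6 forms beside it. The partners are `CC(=O)[C:2]#[N+:4][O-:5]` and `C[C:7]1=[CH:6]CCC1=O`, and they combine to `CC(=O)[C:2]1=[N:4][O:5][C@@H:6]2CCC(=O)[C@:7]12C`. In the open-chain molecule the reacting atoms are the three-atom unit C2, N4, O5. Carbon C2 carries an acetyl group and is drawn with a triple bond to N4, which bears a formal positive charge; O5 at the other end bears the formal negative charge. The other molecule is a five-membered carbocycle with a ketone group. Its ring double bond joins C7, which holds a methyl group and is the neighbour of the carbonyl carbon, to C6, which holds a hydrogen atom.

As the drawn structures show, C2-N4 drops to a double bond. In the same step C7-C6 drops to a single bond. No bond of either molecule is broken outright. In the product a new five-membered ring of C2, N4, O5, C6 and C7 is fused to the carbocycle along C6 and C7, and C7 has become a quaternary carbon. At the transition state the reacting atoms form a ring of five atoms as well.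

Several questions are open. Where on the path does the transition state lie? Do the bond changes come in one stage or in several? How high is the barrier? To follow the bonds a measure is needed: the bond orders are of Wiberg's kind, in the IAO basis. For the energies, barriers are counted from the complex of the two partners; unless something else is named they are given in electronic energy, in the gas phase, at B3LYP-D3(BJ)/def2-SVP.

The path is followed from the reactant end, and the thing to look at there is the pair of gaps between the ends of the three-atom unit and the two alkene carbons. 1% into the stretch of the path in which the bonds change, the electronic energy at B3LYP-D3(BJ)/def2-SVP in the gas phase stands at 9.8 kcal/mol above the complex of the two partners; C2-C7 is 2.64 Å long (bond order 0.04), O5-C6 is 2.51 Å long (0.06).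

The next thing to locate is the top of the profile. In the calculation, the transition state comes at 39% of the stretch of the path in which the bonds change. With respect to bond change, judged by how far the bond changes have come, the transition state is early. The geometry optimisation yields a barrier in electronic energy above the complex of the two partners at B3LYP-D3(BJ)/def2-SVP in the gas phase that comes to 18.2 kcal/mol. A single-point energy on the same geometries leads to a barrier in electronic energy above the complex of the two partners at ωB97M-V/def2-TZVP//B3LYP-D3(BJ)/def2-SVP in the gas phase that comes to 21.1 kcal/mol.

How is the change of the bonds spread over the path? According to the computed bond orders, along the path the bonds change in one stage. Each new bond has its own midpoint: C2-C7 reaches half of its change at 53% of the stretch of the path in which the bonds change, and O5-C6 reaches half of its change at 55% of that stretch.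

What remains is the product side of the saddle point, where the same two contacts and the energy are worth a further look. 76% into the stretch of the path in which the bonds change, the electronic energy at B3LYP-D3(BJ)/def2-SVP in the gas phase stands at 0.7 kcal/mol above the complex of the two partners; C2-C7 is 1.83 Å long (bond order 0.75), O5-C6 is 1.79 Å long (0.68).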